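Look at the drawing with me, and start with the groups on the reacting atoms: `C[CH:1](C)[O:7]/[CH:6]=[N:4]\[NH:8]N>>C[CH:1](C)[N@@H+:8](N)/[N:4]=[CH:6]\[O-:7]`. A carbon-nitrogen bond forms and a carbon-oxygen bond breaks: this pattern the step shares with the other members of its class, steps that start from one molecule, all from two public data sets, all recomputed at one level. For the class it counts which bonds change and which of them share an atom, nothing else in the molecule; no member has more than 10 non-hydrogen atoms.

What do you have on the left of the arrow? An open-chain molecule of eight non-hydrogen atoms. C1 is the carbon of an isopropyl group that bears two methyl groups and one hydrogen. Its remaining bond runs to O7, and O7 joins it to C6. What sits on C6? One hydrogen and a double bond to N4. What hangs on N4? N8, through a single bond. N8 carries one hydrogen and a terminal amino group, which gives an unbroken run of three nitrogen atoms.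

Which atoms does the step connect? C1 and N8, with O7, C6 and N4 standing between them in the chain. C1-N8 forms, and C1-O7 breaks. Which carbon changes its partner? C1 alone: it holds oxygen on the left of the arrow and nitrogen on the right.

What is new in the product? N8 now bears the isopropyl group as well as its hydrogen, its amino group and N4: four bonds, four different substituents and a positive formal charge. O7, bonded to C6 alone, bears a negative formal charge. Between the two charged atoms stand C6 and N4.

Measured from the minimum at the reactant end of the path, the two barriers share one level, B3LYP-D3(BJ)/def2-SVP, which also gave geometries and harmonic frequencies; the gas counts as ideal, 1 atm, 298.15 K; in this class one molecule passes through the saddle point. Zero-point energy, thermal enthalpy and entropy all change on the way up; the first two changes, and minus the temperature times the third, make the electronic barrier a free energy of activation. This step's barrier is 40.4 kcal/mol in electronic energy and 39.1 kcal/mol in free energy: a correction of -1.3 kcal/mol. Four in five of 111 counted steps of the class show a correction from -2.4 kcal/mol to -0.5 kcal/mol, median -1.6 kcal/mol; this step's correction lies inside that range. With 1.6 kcal/mol taken off, the electronic barrier met the barrier in free energy within 1.1 kcal/mol in at least four of five counted steps; the same serves for a further step of the class. For this step the median correction gives 38.8 kcal/mol, the computed barrier 39.1 kcal/mol: a gap of 0.3 kcal/mol, inside the margin.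

How often such an estimate holds was counted on some computed cases of the class; for further cases it may hold less often.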